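Read the groups on the reacting atoms straight off the drawing: `COC/[C:3](=[CH:5]/[CH:6]=[N:9]/C)[O:1][C:8](C)=O>>COC[C:3](/[CH:5]=[CH:6]\[N:9](C)[C:8](C)=O)=[O:1]`. The step drawn here, read from left to right, is a 1,5-shift of an acyl group from oxygen to nitrogen.

What do you see on the left? C3 carries a methoxymethyl group and O1, and O1 carries the acetyl carbon C8, which bears a methyl group and a carbonyl oxygen. That makes the left-hand molecule an enol ester, with C3 double-bonded to C5. C5 and C6 each carry one hydrogen and are joined by a single bond. C6 is double-bonded to N9, an imine nitrogen that bears one methyl group. And on the right? This molecule is a ketone and an amide in one: O1 is the carbonyl oxygen of the ketone at C3, and N9 carries C6, its methyl group and the acetyl carbon C8. Which bond is new on the product side? N9-C8 forms. Which one is gone? O1-C8 breaks. What happens along the chain between O1 and N9? C3-O1 rises to a double bond, C3-C5 drops to a single bond, C5-C6 rises to a double bond, and N9-C6 drops to a single bond.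

Both levels are run on one set of geometries, from B3LYP-D3(BJ)/def2-SVP; a reaction energy is the difference between the reactant and the product, each at its lowest located minimum; all energies are electronic energies in the gas phase. This step's reaction energy is -11.8 kcal/mol at B3LYP-D3(BJ)/def2-SVP and -8.4 kcal/mol at ωB97M-V/def2-TZVP; that is a shift of +3.4 kcal/mol. Within the class, over 156 counted steps, the shift has a median of +2.6 kcal/mol, eight of ten from +0.7 kcal/mol to +3.4 kcal/mol; this step is among those counted and lies at the upper end of that span. As to a further step of the class, add 2.6 kcal/mol to the value at B3LYP-D3(BJ)/def2-SVP, and the result estimates that step's reaction energy at ωB97M-V/def2-TZVP; 1.9 kcal/mol is the margin (how far that span reaches from its median); that margin is on the change of level alone. For this step the rule yields -11.8 kcal/mol plus 2.6 kcal/mol, that is -9.2 kcal/mol, against -8.4 kcal/mol at ωB97M-V/def2-TZVP; the two values lie 0.8 kcal/mol apart, inside the margin.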